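How do I read this reaction, `C[C:6](C)=[S+:2][O-:1].C[C:3]#[C:4]c1ccccc1Cl>>C[C:6]1(C)[S:2][O:1][C:4](c2ccccc2Cl)=[C:3]1C`: which bonds have to be made and which broken?

Two bonds have to be made, C6-C3 and O1-C4, and no bond breaks outright. C6-S2 drops to a single bond, and C3-C4 goes from the triple bond of the alkyne to a double bond.

As drawn, from left to right, this step is a 1,3-dipolar cycloaddition of a sulfine (a thiocarbonyl oxide) to an alkyne.

Start with the sulfine. Its chain of three atoms runs C6, S2, O1. C6 carries two methyl groups and a double bond to S2. S2 carries a formal positive charge, and O1, bonded to S2 alone, carries a formal negative charge.

Now the alkyne. C3 carries a methyl group. C4 carries a phenyl ring with a chlorine on the ring carbon next to the one bonded to C4.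

The two ends of the chain are the atoms that meet the alkyne: C6 bonds to the methyl-bearing C3, and O1 bonds to C4, the carbon with the chlorophenyl group. In the product a ring of five atoms closes, and reading around it you pass C6, S2, O1, C4 and C3. C6 now has four single bonds, to its two methyl groups, to S2 and to C3. The product is drawn with no formal charges, and S2 has single bonds to C6 and O1.

As its zero a barrier has the separated molecules; all barriers rest on electronic energies from B3LYP-D3(BJ)/def2-SVP; every structure stays as optimised in the gas phase; a solvent model changes the energy alone. This step's barrier stands at 14.9 kcal/mol in the gas phase and at 16.1 kcal/mol in a conductor-like polarizable continuum model of toluene; that makes a shift of +1.2 kcal/mol. In the class as counted, 695 steps, the median of the shifts is +1.7 kcal/mol, and +0.9 kcal/mol to +2.3 kcal/mol is the span of eight in ten; this step is one of the counted; it lies within that span. Should a further step of the class come up, to get the barrier in the conductor-like model of toluene, add 1.7 kcal/mol to the one in the gas phase, the margin being 0.8 kcal/mol, the span's greatest distance from the median; the margin speaks of the shift alone and leaves open whether the continuum model is right. This step's barrier by the rule is 14.9 kcal/mol plus 1.7 kcal/mol, which is 16.6 kcal/mol, beside 16.1 kcal/mol computed in the conductor-like model of toluene, so that 0.5 kcal/mol lies between the two, inside the margin; the barrier in the gas phase, left as it is, lies 1.2 kcal/mol from the value computed in the conductor-like model of toluene. A basis as small as def2-SVP describes oxidised sulfur poorly. This step's gas-phase barrier is better taken from ωB97M-V/def2-TZVP, which on the same geometries gives 25.4 kcal/mol.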